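`CC[C:4]#[N+:3][O-:5].O=C/[CH:1]=[CH:9]/c1ccco1>>CC[C:4]1=[N:3][O:5][C@@H:1](C=O)[C@@H:9]1c1ccco1`

`CC[C:4]#[N+:3][O-:5].O=C/[CH:1]=[CH:9]/C(F)(F)F>>CC[C:4]1=[N:3][O:5][C@H:1](C=O)[C@H:9]1C(F)(F)F`

The pair shown is made of two reactions of a single class: each time, from left to right as drawn, a 1,3-dipolar cycloaddition of a nitrile oxide to an alkene.

The single change between the two reactions is the group on C9: the 2-furyl member has a 2-furyl group there, the trifluoromethyl member a trifluoromethyl group. The left-hand side of each reaction holds two separate molecules: the nitrile oxide, with the chain C4, N3, O5 and an ethyl group on C4, and an alkene whose double bond joins C1 and C9, with an aldehyde group on C1. The right-hand side holds one molecule, in which C4, N3, O5, C1 and C9 form a five-membered ring. Two bonds stand on the right-hand side that are absent from the left: C4-C9 and O5-C1. No link between two atoms is gone. C9-C1 drops to a single bond, the C4-N3 triple bond is drawn as a double bond, and the formal charges on N3 and O5 are gone. On both sides the changed group is bonded directly to C9, an atom whose bonds change: an alkene carbon on the left-hand side, a ring carbon and one end of the new C4-C9 bond on the right-hand side. C1 stands next to C9.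

Lower means more negative or less positive, and a lower member is named only where the two differ by more than 1.0 kcal/mol; the reaction energies compared are electronic ones, for the gas phase; structures are not part of the comparison: reactants and products are those optimised at B3LYP-D3(BJ)/def2-SVP for both levels; a reaction energy is, for both members, the difference between the separate, relaxed molecules of the two sides, left-hand side subtracted from right-hand side.

At M06-2X/def2-TZVP, -35.6 kcal/mol is computed as the reaction energy of the 2-furyl member, -44.4 kcal/mol as that of the trifluoromethyl member: the trifluoromethyl member is lower in reaction energy by 8.8 kcal/mol.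

The 2-furyl member's reaction energy at ωB97M-V/def2-TZVP amounts to -41.2 kcal/mol, the trifluoromethyl member's to -48.6 kcal/mol; the two differ by 7.4 kcal/mol, with the trifluoromethyl member the lower.

On paper, the trifluoromethyl member's reaction forwards and the 2-furyl member's backwards add up to an exchange, whose energy is the trifluoromethyl member's reaction energy less the 2-furyl member's.

Putting ωB97M-V/def2-TZVP in place of M06-2X/def2-TZVP shifts the 2-furyl member's reaction energy by -5.6 kcal/mol and the trifluoromethyl member's by -4.2 kcal/mol; the difference between the two changes by 1.4 kcal/mol, from -8.8 kcal/mol to -7.4 kcal/mol.

Within the class (935 counted pairs from 1,017 reactions), a reaction energy shifts by 4.2 kcal/mol in the median, a difference by 0.3 kcal/mol (sizes only); eight in ten differences change by 0.6 kcal/mol at most; 644 pairs can be ranked at M06-2X/def2-TZVP, and at ωB97M-V/def2-TZVP the ranking is unchanged in 606, reversed in none and lost, as too close, in 38; the pairs counted for the class include this pair.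

Looking ahead to the next pair of this class, the difference at M06-2X/def2-TZVP serves as the estimate at ωB97M-V/def2-TZVP, to within 0.6 kcal/mol eight times out of ten; in 606 of the 644 ranked pairs the lower member stays the same; single reaction energies are shifted at least twice as much, 4.2 kcal/mol against 0.3 kcal/mol in the median; the accuracy of either level is not what these counts test.

Held against that rule, this pair's difference changes by 1.4 kcal/mol, outside the rule's 0.6 kcal/mol; at M06-2X/def2-TZVP as at ωB97M-V/def2-TZVP, the lower reaction energy belongs to the trifluoromethyl member.

How often such an estimate holds was counted on some computed cases of the class; for further cases it may hold less often.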